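Start with the drawing, the ethyl case first: `CC[C:2]([CH:4]=[CH2:8])=[CH2:1].CC/[CH:5]=[N:3]/C>>CC[C:2]1=[CH:4][CH2:8][C@H:5](CC)[N:3](C)[CH2:1]1`. The bromo case is `Br[C:2]([CH:4]=[CH2:8])=[CH2:1].CC/[CH:5]=[N:3]/C>>CC[C@H:5]1[CH2:8][CH:4]=[C:2](Br)[CH2:1][N:3]1C`. The diene `[CH2:8]=[CH:4][C:2](=[CH2:1])CC` carries an ethyl group on C2, and the diene `[CH2:8]=[CH:4][C:2](=[CH2:1])Br` carries a bromine atom at that position. The imine `CC/[CH:5]=[N:3]/C` is the same in both reactions, with an ethyl group on C5 and a methyl group on N3. Two bonds form, C1-N3 and C8-C5. The varied group gains no new bond at C2, but it stands right next to C1, and C4 lies between C2 and C8. As drawn, the product is a six-membered ring with its double bond between C2 and C4, and the varied group stays on that double bond.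

The forecaster pictured the imine as the electron-poor partner that takes electrons from the diene. The forecaster reasoned that the ethyl group would act as a weak donor and should speed bond formation at C5. The bromine atom was thought to pull electrons away from the diene. The forecaster reasoned that its lone pairs would be poorly placed on an inner carbon to outweigh that pull. That pull should raise the barrier relative to the ethyl case. The forecaster judged that the ethyl group would take up more room than bromine beside the forming bond to N3. That should give back part of the electronic help, though not all of it. The forecaster concluded that the ethyl member would have the lower barrier by a small margin.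

What follows is electronic energy at ωB97M-V/def2-TZVP on geometries from B3LYP-D3(BJ)/def2-SVP in the gas phase, with each barrier counted from the separated molecules, wherever nothing else is named. The blind forecast that the ethyl member would have the lower barrier does not hold: the barrier in electronic energy above the separated molecules at ωB97M-V/def2-TZVP//B3LYP-D3(BJ)/def2-SVP in the gas phase for the bromo member, 26.6 kcal/mol, is lower than that for the ethyl member, 28.4 kcal/mol. On the size of the gap, the blind forecast of 1.5 kcal/mol for the gap by which the ethyl member would lie below the other, both barriers taken in electronic energy above the separated molecules at ωB97M-V/def2-TZVP//B3LYP-D3(BJ)/def2-SVP in the gas phase, came out 3.3 kcal/mol too large. Read from one member to the other, the barrier in electronic energy above the separated molecules at ωB97M-V/def2-TZVP//B3LYP-D3(BJ)/def2-SVP in the gas phase of the ethyl member lies 1.8 kcal/mol above that of the bromo member.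

Now the transition states, taken along the endo path, where the reacting atoms form a ring of six atoms. The varied group stands beside C1. The bonds to ask about are C1-N3 and then C8-C5. The charges are IAO charges and the bond orders are of Wiberg's kind, in the IAO basis, at B3LYP-D3(BJ)/def2-SVP. C1-N3 and C8-C5 are about equally far along at the transition state of the ethyl member. Across the pair, the two members are about the same in the share of its change in bond order that C8-C5 has made, the share of its change in bond order that C1-N3 has made, the charge on C8, the charge on C1, the charge on C5 and the charge on N3, all at the transition state.

The path ends at the ring products, `CCC1=CC[C@H](CC)N(C)C1` for ethyl and `CC[C@H]1CC=C(Br)CN1C` for bromo. For these closed rings, the reaction energy in electronic energy between the separate, relaxed molecules of the two sides at ωB97M-V/def2-TZVP//B3LYP-D3(BJ)/def2-SVP in the gas phase for the ethyl member, -32.5 kcal/mol, is higher than that for the bromo member, -34.1 kcal/mol. The pair also has barriers from the geometry method itself, where the barrier in electronic energy above the separated molecules at B3LYP-D3(BJ)/def2-SVP in the gas phase for the ethyl member, 22.0 kcal/mol, is higher than that for the bromo member, 20.6 kcal/mol.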